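`CC(=O)[C:7]#[N+:5][O-:2].C[Si](C)(C)[C:3]#[CH:9]`

Five atoms make up the ring at the saddle point of this step: C7, N5 and O2 from one molecule, C3 and C9 from the other, in `CC(=O)[C:7]#[N+:5][O-:2].C[Si](C)(C)[C:3]#[CH:9]>>CC(=O)[c:7]1[n:5][o:2][c:3]([Si](C)(C)C)[cH:9]1`.

Take the two molecules in turn. The first, `CC(=O)[C:7]#[N+:5][O-:2]`, is a nitrile oxide. C7 carries the acetyl group and is triple-bonded to N5; N5 bears a formal positive charge; O2, singly bonded to N5, bears a formal negative charge. These three atoms form an open chain, with C7 at one end and O2 at the other. The second molecule, `[CH:9]#[C:3][Si](C)(C)C`, is a terminal alkyne. C3 carries the trimethylsilyl group, a silicon with three methyl groups on it, C9 carries a hydrogen, and C9-C3 is the triple bond. Neither molecule has a ring as drawn.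

The chain has two open ends and the alkyne offers two carbons, and the two carbons are different. The drawn product says which goes where: C7-C9 forms at the acetyl end of the chain, and O2-C3 forms at the oxygen end. Those are the two new bonds, made in the same step, and they close the ring. The product, `CC(=O)[c:7]1[cH:9][c:3]([Si](C)(C)C)[o:2][n:5]1`, is an isoxazole with a five-membered ring of C7, N5, O2, C3 and C9. The trimethylsilyl group stands on C3, next to the ring oxygen. The acetyl group stands on C7, next to the ring nitrogen. The hydrogen stays on C9, between them. C7-N5 and C9-C3, triple bonds in the two molecules, are ring bonds in the product, and the formal charges on N5 and O2 are gone as drawn. Every atom of the two molecules stands in the product.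

Each number in a solvent rests on single points at the gas-phase geometries, in electronic energy at B3LYP-D3(BJ)/def2-SVP, and is set against the gas phase; the barrier is counted from the complex of the two partners; up to 0.5 kcal/mol counts as about the same.

The calculation gives this step a barrier of 9.5 kcal/mol in the gas phase.

With the conductor-like model, acetonitrile raises the barrier by 1.2 kcal/mol; toluene raises it by 0.7 kcal/mol.

With SMD, acetonitrile raises the barrier by 1.4 kcal/mol; toluene raises it by 0.9 kcal/mol.

The conductor-like model and SMD lie within 0.5 kcal/mol of each other in the barrier, for each solvent.

The charges are IAO charges.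

The labelled atoms are C7, N5 and O2 of the nitrile oxide and C3 and C9 of the alkyne; at them C7-C9 and O2-C3 form, while N5-O2, C7-N5 and C9-C3 drop in bond order.

Signs aside, the labelled atoms bear 0.22 e less charge at the transition state than at the reactant end of the path.

Take 100 steps computed alike whose labelled atoms bear over 0.10 e less charge, signs aside, at the transition state: acetonitrile in the conductor-like model lowers the barrier in 31 of them, leaves it about the same in 36 and raises it in 33; this step is among the 33 with the higher barrier; in SMD acetonitrile raises this step's barrier.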